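What the forecaster had before it were the two drawn reactants, the drawn product, the list of bonds that change and the level and medium of the calculation; it had no geometry of the saddle point and no energy. The reaction is `C[C:8](C)([C:4](O)=[O:3])[CH2:5]O.[H][H]>>C[CH:8](C)[C:4](O)([OH:3])[CH2:5]O`. Read off the structures, three bonds form, namely C8-Ha, O3-Hb and C4-C5, and two break, namely Hb-Ha and C8-C5. The hydroxymethyl carbon C5 moves from the quaternary carbon C8, which also bears two methyl groups, to the carboxyl carbon C4. For naming, partner A is `[H][H]`, which bears Ha and Hb, and partner B is `C[C:8](C)([CH2:5]O)[C:4](=[O:3])O`, which bears O3, C4, C5 and C8.

The forecaster reasoned that splitting an unpolarised, strongly bound hydrogen molecule across a polar double bond would already be costly. It reasoned that joining this to a shift of an alkyl group at the quaternary carbon should add to the cost, since the migrating carbon would have to be partly bonded to two carbons at once. The two methyl groups and the hydroxyl groups were expected to give only some help. On the energy balance the forecaster thought that the newly made bonds to hydrogen would roughly repay the bonds given up, and it concluded that the saddle point should lie past the midpoint. The bond from oxygen to hydrogen was expected to be the more developed of the two new bonds to hydrogen. The bond from C8 to hydrogen was expected to be the longer one, because the forecaster assumed that the migration would lag and that Ha would have to wait for C8.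

The geometry comes first. The reacting atoms form a ring of six atoms at the saddle point, which is characterised by a single imaginary frequency of 785i cm-1. Within this ring the optimised structure has a C8-Ha distance of 1.98 Å at the transition state, to be set beside a C8-Ha distance of 1.11 Å at the product end of the path. On this distance, the blind forecast of 1.45 Å for C8-Ha at the transition state is 0.53 Å shorter than the calculated value. The second new bond to hydrogen appears with an O3-Hb distance of 1.64 Å, against an O3-Hb distance of 0.97 Å at the product end of the path. The blind forecast of 1.25 Å for O3-Hb at the transition state is 0.39 Å shorter than the calculated value. The hydrogen molecule itself shows an Hb-Ha distance of 0.85 Å, compared with an Hb-Ha distance of 0.76 Å at the reactant end of the path. In the carbon skeleton the calculation finds a C8-C5 distance of 2.40 Å at the transition state and a C4-C5 distance of 1.67 Å.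

The cost of reaching this structure is the next question, and a convention is needed for it: unless something else is named, an energy here is an electronic energy at ωB97M-V/def2-TZVP on geometries from B3LYP-D3(BJ)/def2-SVP in the gas phase, and a barrier is counted from the separated molecules. Split into the contributions of the two molecules, the 2.8 kcal/mol of electronic energy to distort partner A, the 82.2 kcal/mol of electronic energy to distort partner B and the electronic interaction energy of -9.1 kcal/mol between them add up to the barrier of 75.9 kcal/mol in electronic energy above the separated molecules at B3LYP-D3(BJ)/def2-SVP in the gas phase. Across the three functionals, with the saddle point and the minima on both sides kept as optimised at B3LYP-D3(BJ)/def2-SVP, the barrier in electronic energy above the separated molecules in the gas phase comes to 75.9 kcal/mol at B3LYP-D3(BJ)/def2-SVP, 82.6 kcal/mol at M06-2X/def2-TZVP and 81.0 kcal/mol at ωB97M-V/def2-TZVP. Regarding the height, the blind forecast of 92.0 kcal/mol for the barrier in electronic energy above the separated molecules at ωB97M-V/def2-TZVP//B3LYP-D3(BJ)/def2-SVP in the gas phase lies 11.0 kcal/mol over the calculated value.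

What remains is how far each bond has come at the saddle point, and here the charges are IAO charges and the bond orders are of Wiberg's kind, in the IAO basis, at B3LYP-D3(BJ)/def2-SVP. For the skeleton, C8-C5 has covered 86% of the way to its product bond order at the transition state, and C4-C5 has covered 76% of the way to its product bond order. For the bonds to hydrogen, C8-Ha has covered 17% of the way to its product bond order, and O3-Hb has covered 21% of the way to its product bond order. For the hydrogen molecule, Hb-Ha has covered 26% of the way to its product bond order. As to the sequence, along the path C4-C5 lags behind C8-C5, and along the path C4-C5 changes before Hb-Ha. The forecaster's guess that the migration would lag does not hold: the migration runs ahead of the new bonds to hydrogen. Over the whole set, the several forming and breaking bonds have made 45% of their change in bond order on average at the transition state. As to the place of the saddle point on the path, the blind forecast that the transition state would be late does not hold: the saddle point is central.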